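I begin with what the forecaster could see. It saw the drawn structures, the list of bonds that change, and the question. It saw no number from any calculation.

I read the structures myself. The reactant is `[H]/N=[CH:1]\[C@@H:8](C)[CH:6]=O`. C8 carries a methyl group, the imine carbon C1 and the aldehyde carbon C6. H6 sits on C6. The products are `C[CH:8]=[C:6]=O` and `N=[CH2:1]`. So C6-H6 breaks. C8-C1 breaks. C1-H6 forms. The drawn structures show that C8-C6 rises to a double bond. The reacting atoms are H6, C6, C8 and C1, a ring of four atoms.

Now the forecast. The forecaster reasoned that a ring of only four atoms would align the orbitals poorly. It thought the bond from the carbonyl carbon to its hydrogen should be strong and unwilling to give the hydrogen up. The forecaster argued that the fragment left behind would have to become a cumulated, rather unstable unit. It expected the methyl group to offer too small a help to offset the lost carbon-carbon bond. From all this the forecaster concluded that the barrier should be very high. The forecaster judged that a costly four-centre fragmentation would put the transition state late, close to the products in look. It pictured the hydrogen as leaning toward C1, and it expected the old bond to C6 to be well stretched.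

Now I go to the calculation.

Bond orders (Wiberg, IAO basis) and IAO charges are ours, at B3LYP-D3(BJ)/def2-SVP on the geometries of the RGD1 data set. The saddle point and the energies are that set's own: electronic energies at B3LYP-D3/TZVP in the gas phase, each side as the set optimised it, each molecule on its own. The set assigned the saddle point to this reaction with a trained classifier, and it reports no path followed from it at a DFT level.

I take the hydrogen's new partner as my opening question. The optimised saddle point has C1-H6 measuring 1.58 Å at the transition state. On this distance, the forecast of 1.35 Å for C1-H6 is 0.23 Å shorter than the calculated value.

Next, the bond to the aldehyde carbon. I find C6-H6 measuring 1.21 Å. The forecast of 1.50 Å for C6-H6 is 0.29 Å longer than the calculated value.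

Then the carbon-carbon bond. The geometry shows C8-C1 measuring 2.52 Å, along with a bond order of 0.23 for C8-C1. The neighbouring bond has a bond order of 1.39 for C8-C6.

How far has each bond come? For the two bonds to hydrogen: C1-H6 stands at 27% of its change in bond order, and C6-H6 stands at 33% of its change in bond order. For the carbon-carbon bond, C8-C1 stands at 77% of its change in bond order. I note that C8-C1 is further along than C1-H6 at the transition state, and at the transition state, C8-C1 is further along than C6-H6. On average the three forming and breaking bonds stand at 46% of their change in bond order at the transition state. The spread among them is expressed by a synchronicity of 0.66 at the transition state. As to where the saddle point stands, the blind forecast that the transition state would be late does not hold: the saddle point is central.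

Now the energies. Between the two sides the calculation gives a reaction energy that comes to 23.0 kcal/mol. For the way back there is a 48.2 kcal/mol reverse barrier above the separate products. In the forward direction I read a barrier above the reactant that comes to 71.3 kcal/mol. For this height, the blind forecast of 76.0 kcal/mol for the barrier lies 4.7 kcal/mol over the calculated value.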